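Let's look at what sits on the reacting atoms in `CC(=O)[C:5](C)=[N+:7]=[N-:2].FC[C:9]#[CH:1]>>CC(=O)[C@@:5]1(C)[N:7]=[N:2][CH:1]=[C:9]1CF`. C5 carries a methyl group and an acetyl group and belongs to the diazo unit C5, N7, N2, while C9 carries the fluoromethyl group and C1, the alkyne terminus, carries one hydrogen. We draw two new bonds, C5-C9 and N2-C1, and they close a ring of five atoms in which C5 ends up a quaternary carbon. The step drawn here, read from left to right, is a 1,3-dipolar cycloaddition of a diazo compound to an alkyne.

From these structures the forecaster expected the acetyl group on C5 to stabilise the dipole by conjugation. It reasoned that such a dipole would react less readily than a bare diazo compound, and that its barrier would be higher. The forecaster pictured the alkyne as unactivated. For the energy of the whole step, the forecaster reasoned that turning a carbon-carbon pi bond and the diazo pi system into two sigma bonds and a ring should be strongly exothermic. It reasoned that the release should be less than for a pyrazole with no quaternary carbon.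

Now we need a height for the saddle point, and a convention for it: unless something else is named, an energy here is an electronic energy at ωB97M-V/def2-TZVP on geometries from B3LYP-D3(BJ)/def2-SVP in the gas phase and a barrier is counted from the separated molecules. The step faces a barrier of 15.3 kcal/mol in electronic energy above the separated molecules at ωB97M-V/def2-TZVP//B3LYP-D3(BJ)/def2-SVP in the gas phase. Concerning the climb, the blind forecast of 22.0 kcal/mol for the barrier in electronic energy above the separated molecules at ωB97M-V/def2-TZVP//B3LYP-D3(BJ)/def2-SVP in the gas phase lies 6.7 kcal/mol over the calculated value.

We can also move the zero to the complex of the two partners, the minimum where the path begins. From that complex we read a barrier of 20.8 kcal/mol in electronic energy above the complex of the two partners at ωB97M-V/def2-TZVP//B3LYP-D3(BJ)/def2-SVP in the gas phase. The geometry's own level lets us compare the two zeros directly. Counted from the complex of the two partners the barrier in electronic energy at B3LYP-D3(BJ)/def2-SVP in the gas phase is 7.0 kcal/mol higher than counted from the separated molecules. The depth of the complex is no sharp number here: in a double-zeta basis close partners borrow each other's basis functions, and that lowers both the complex and the transition state by a few kcal/mol against the separated molecules.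

Now we hold the geometries still and change only the method. Side by side, on the geometries optimised at B3LYP-D3(BJ)/def2-SVP, the saddle point's and those of the minima on both sides, the barrier in electronic energy above the separated molecules in the gas phase comes to 11.5 kcal/mol at B3LYP-D3(BJ)/def2-SVP, 10.8 kcal/mol at PBE0-D3(BJ)/def2-SVP, 14.4 kcal/mol at ωB97X-D/def2-SVP, 17.8 kcal/mol at ωB97X-D/def2-TZVP and 15.3 kcal/mol at ωB97M-V/def2-TZVP. We can read these entries against the first one on the board. For the second entry, in electronic energy in the gas phase, the change from B3LYP-D3(BJ)/def2-SVP to PBE0-D3(BJ)/def2-SVP//B3LYP-D3(BJ)/def2-SVP moves the barrier, counted from the separated molecules, by 0.7 kcal/mol: the two values count as about the same. Next, in electronic energy in the gas phase, the change from B3LYP-D3(BJ)/def2-SVP to ωB97X-D/def2-SVP//B3LYP-D3(BJ)/def2-SVP raises the barrier, counted from the separated molecules, by 2.9 kcal/mol. And for the fourth entry, in electronic energy in the gas phase, the change from B3LYP-D3(BJ)/def2-SVP to ωB97X-D/def2-TZVP//B3LYP-D3(BJ)/def2-SVP raises the barrier, counted from the separated molecules, by 6.3 kcal/mol.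

That leaves the place where the step leads. The path ends with a reaction energy that comes to -46.5 kcal/mol in electronic energy between the minima at the two ends of the path at ωB97M-V/def2-TZVP//B3LYP-D3(BJ)/def2-SVP in the gas phase. Its companion is a reaction energy that comes to -42.5 kcal/mol in electronic energy between the minima at the two ends of the path at B3LYP-D3(BJ)/def2-SVP in the gas phase. We also have a reaction energy that comes to -52.0 kcal/mol in electronic energy between the separate, relaxed molecules of the two sides at ωB97M-V/def2-TZVP//B3LYP-D3(BJ)/def2-SVP in the gas phase. The blind forecast of -40.0 kcal/mol for the reaction energy in electronic energy between the separate, relaxed molecules of the two sides at ωB97M-V/def2-TZVP//B3LYP-D3(BJ)/def2-SVP in the gas phase lies 12.0 kcal/mol over the calculated value.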